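How high is the barrier for this step, and how long are the two changing bonds at the transition state: `Nc1ncnc2c1c(-c1ccc(Oc3ccccc3)cc1)cn2[C@H]1CC[C@H]([N:4](CCC[CH2:1][Br:9])CCC(=O)O)CC1>>Nc1ncnc2c1c(-c1ccc(Oc3ccccc3)cc1)cn2[C@H]1CC[C@H]([N+:4]2(CCC(=O)O)CCC[CH2:1]2)CC1.[Br-:9]`?

The forecaster reasoned that the lone pair of N4 would attack C1 at the far end of its own chain and push bromide out. What happens here is a displacement of bromide by an amine of the same chain, which closes a ring. The reactant is neutral. The drawn product has a five-membered ring that holds a positively charged nitrogen, and a bromide ion is the other product. Between these structures N4-C1 forms and C1-Br9 breaks.

Now let us follow the forecaster's thinking on energy. The forecaster reasoned that a neutral molecule would have to separate charge into an ammonium centre and a bromide ion with nothing around to stabilise them. That penalty should raise the barrier and push the transition state late, with considerable ionic character. Several things should offset the penalty. The forecaster argued that closing a five-membered ring would cost little. It reasoned that the tertiary amine would be a good nucleophile and that the large framework would help to stabilise the developing charges. The carboxylic acid arm might also reach the departing bromide, but the forecaster judged that this contact should not be credited fully. The forecaster concluded on a single figure for the barrier. It expected C1-Br9 to be strongly stretched at the transition state. It also expected N4-C1 to be fairly short there, as a late, ion-pair-like structure and the tight reach of the ring would require.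

Now we can turn to the numbers. The source of both geometries and energies is OrbMol v2 (a neural network potential). Numbers mean gas-phase electronic energy, counted from the reactant-side minimum, unless noted. For this ring closure the computation shows a 25.6 kcal/mol barrier. The blind guess of 27.0 kcal/mol for the barrier lies 1.4 kcal/mol over the calculated value. The energy of the overall step comes out as a reaction energy of 0.9 kcal/mol between the minima at either end, where the products lie together as an ion pair. The path was followed from one starting conformer.

Next, the bonds themselves. Wiberg bond orders stem from GFN2-xTB. The saddle point carries N4-C1 with a bond order of 0.35 in the transition structure and C1-Br9 with a bond order of 0.53.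

Lengths are what you asked about, so take the ring-closing bond. The product has an N4-C1 length of 1.53 Å at the product end. The optimised saddle point has N4-C1 of length 2.01 Å in the transition state. The guess of 2.05 Å for N4-C1 is 0.04 Å longer than the calculated value.

The bond to bromine comes next. The reactant has C1-Br9 measuring 1.95 Å at the start of the path. The saddle point stretches this picture out to C1-Br9 at 2.53 Å in the transition state. The guess of 2.60 Å for C1-Br9 is 0.07 Å longer than the calculated value. The potential imitates ωB97M-V in def2-TZVPD. The reaction energy is uphill only because nothing solvates the ions in the gas phase: in a polar solvent such a ring closure runs downhill, to the ammonium salt.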